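Let us start at the reactant end of the path and draw the two partners side by side: `COC(=O)C[N+:3](=[CH2:5])[O-:6].Brc1ccc([C:8]#[CH:4])cc1>>COC(=O)C[N:3]1[CH2:5][C:8](c2ccc(Br)cc2)=[CH:4][O:6]1`. On the left of the board stands `[CH2:5]=[N+:3]([O-:6])CC(=O)OC`. N3 carries the formal positive charge and O6 the formal negative one. N3 is double-bonded to the methylene carbon C5, single-bonded to O6, and also bears a second methylene group that links it to the methyl ester group. Next to it we write `[CH:4]#[C:8]c1ccc(Br)cc1`, with a triple bond between C8 and C4. C8 carries the para-bromophenyl ring, and C4 is the terminal carbon with its hydrogen.

The step drawn here, read from left to right, is a 1,3-dipolar cycloaddition of a nitrone to an alkyne.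

Now we read the bonds off the drawing. C5 meets C8, so C5-C8 forms; O6 meets C4, so O6-C4 forms. The product `COC(=O)C[N:3]1[CH2:5][C:8](c2ccc(Br)cc2)=[CH:4][O:6]1` holds a ring of five atoms. We walk around that ring from N3 to C5, on to C8, then C4, then O6 and back to N3. In the same drawing C5-N3 drops to a single bond and C8-C4 drops to a double bond. The bromophenyl ring stays on C8, and the ester arm stays on N3.

For the walk along the path we fix two conventions. What follows is electronic energy at B3LYP-D3(BJ)/def2-SVP in the gas phase, with each barrier counted from the complex of the two partners, wherever nothing else is named. By bond order is meant the Wiberg bond order in the IAO basis.

We keep our eyes on two pairs of atoms, C5 with C8 and O6 with C4. 26% into the stretch of the path in which the bonds change, the electronic energy at B3LYP-D3(BJ)/def2-SVP in the gas phase stands at 13.4 kcal/mol above the complex of the two partners; C5-C8 is 2.44 Å long (bond order 0.16), O6-C4 is 2.18 Å long (0.20).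

Where does the transition state lie? The transition state lies at 40% of the stretch of the path in which the bonds change. At that saddle point the calculation gives a barrier of 15.3 kcal/mol in electronic energy above the complex of the two partners at B3LYP-D3(BJ)/def2-SVP in the gas phase. Beside it we write a barrier of 17.9 kcal/mol in electronic energy above the complex of the two partners at ωB97M-V/def2-TZVP//B3LYP-D3(BJ)/def2-SVP in the gas phase.

How far have the two forming bonds come at the saddle point? Early or late is judged here by the bond orders: on average the two forming bonds have come 31% of their way at the transition state (early under 40%, late over 60%), which makes it early; the place on the way, in per cent of the stretch, is a second measure. And which of the two, C5-C8 or O6-C4, stands further on there? O6-C4 and C5-C8 are about equally far along at the transition state.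

Do these two bonds change together along the path, or one after the other? Along the path C5-C8 and O6-C4 change together. At which place on the path is each of them half changed? C5-C8 is half changed at 53% of the stretch of the path in which the bonds change, and O6-C4 is half changed at 55% of that stretch. As for the profile as a whole, the path runs in one stage.

We go back to our two pairs, C5 with C8 and O6 with C4, now on the far side of the saddle point. 73% into the stretch of the path in which the bonds change, the electronic energy at B3LYP-D3(BJ)/def2-SVP in the gas phase stands at 4.9 kcal/mol below the complex of the two partners; C5-C8 is 1.86 Å long (bond order 0.76), O6-C4 is 1.69 Å long (0.79). From the point at 73% of that stretch the energy has 38.8 kcal/mol yet to fall to the minimum at the product end of the path. For the whole step, the calculation finds a reaction energy that comes to -43.7 kcal/mol in electronic energy between the minima at the two ends of the path at B3LYP-D3(BJ)/def2-SVP in the gas phase.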